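I start with the drawing. `c1nc[c:5]([N:7]=[N+:3]=[N-:6])[n:1]c1C1CCC1>>c1nc[c:5]2[n:7][n:3][n:6][n:1]2c1C1CCC1` The azide group sits on C5. Its inner nitrogen is N7, then comes N3, and the terminal nitrogen is N6. Next to C5 stands the ring nitrogen N1. On the other side of N1 is a carbon that carries the cyclobutyl group. One new bond forms, N1-N6. No drawn bond breaks. The product as drawn has a five-membered ring fused to the six-membered ring.

As drawn, from left to right, this step is an azide-tetrazole ring closure.

What would the structures alone lead one to expect? The azide would have to swing N6 toward N1 and bend out of its nearly linear shape. The forecaster reasoned that this bending would cost energy. It also reasoned that a concerted closure would stay below what a bond cleavage would need. For the balance of the step, the forecaster argued that the new sigma bond and the new ring would pay something back. It thought N1 would be a reluctant donor in a ring with a second nitrogen pulling density away. It expected the cyclobutyl group to be pushed against N6 in the fused product. The forecaster concluded that these terms should roughly cancel, with the balance leaning slightly uphill.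

Now I need energies, and I fix their terms first. What follows is electronic energy at ωB97M-V/def2-TZVP on geometries from B3LYP-D3(BJ)/def2-SVP in the gas phase, with each barrier counted from the reactant at its lowest located minimum, wherever nothing else is named.

I go to the saddle point. The climb comes to a 20.2 kcal/mol barrier at ωB97M-V/def2-TZVP//B3LYP-D3(BJ)/def2-SVP in the gas phase, in electronic energy, above the reactant at its lowest located minimum. The blind forecast of 24.0 kcal/mol for the barrier in electronic energy above the reactant at its lowest located minimum at ωB97M-V/def2-TZVP//B3LYP-D3(BJ)/def2-SVP in the gas phase turned out 3.8 kcal/mol too high.

Next I ask where the count starts. The minimum at the end of the path is a starting point of its own, and from there I have a 20.2 kcal/mol barrier at ωB97M-V/def2-TZVP//B3LYP-D3(BJ)/def2-SVP in the gas phase, in electronic energy, above the minimum at the reactant end of the path.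

I keep the structures and change the method. Level after level on the same structures (the saddle point and the minima on both sides, from B3LYP-D3(BJ)/def2-SVP), the barrier in electronic energy above the reactant at its lowest located minimum in the gas phase reads 20.6 kcal/mol at B3LYP-D3(BJ)/def2-SVP, 18.6 kcal/mol at B3LYP/6-31G(d), 23.4 kcal/mol at M06-2X/def2-TZVP, 20.7 kcal/mol at ωB97X-D/6-311+G(d,p) and 20.2 kcal/mol at ωB97M-V/def2-TZVP.

I take the shifts one at a time. Going from B3LYP-D3(BJ)/def2-SVP to B3LYP/6-31G(d)//B3LYP-D3(BJ)/def2-SVP, in electronic energy in the gas phase, lowers the barrier, counted from the reactant at its lowest located minimum, by 2.0 kcal/mol. Next, going from B3LYP-D3(BJ)/def2-SVP to M06-2X/def2-TZVP//B3LYP-D3(BJ)/def2-SVP, in electronic energy in the gas phase, raises the barrier, counted from the reactant at its lowest located minimum, by 2.8 kcal/mol. The third one is this: going from B3LYP-D3(BJ)/def2-SVP to ωB97X-D/6-311+G(d,p)//B3LYP-D3(BJ)/def2-SVP, in electronic energy in the gas phase, moves the barrier, counted from the reactant at its lowest located minimum, by 0.1 kcal/mol: the two values count as about the same.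

The surroundings come last. Going from the gas phase to a conductor-like polarizable continuum model of acetonitrile at B3LYP-D3(BJ)/def2-SVP, in electronic energy, lowers the barrier, counted from the reactant at its lowest located minimum, by 1.1 kcal/mol. I take the next one. Going from the gas phase to the SMD (solvation model based on density) continuum model of acetonitrile at B3LYP-D3(BJ)/def2-SVP, in electronic energy, lowers the barrier, counted from the reactant at its lowest located minimum, by 2.0 kcal/mol. I move to the second solvent. Going from the gas phase to a conductor-like polarizable continuum model of toluene at B3LYP-D3(BJ)/def2-SVP, in electronic energy, moves the barrier, counted from the reactant at its lowest located minimum, by 0.6 kcal/mol: the two values count as about the same. One more model remains. Going from the gas phase to the SMD (solvation model based on density) continuum model of toluene at B3LYP-D3(BJ)/def2-SVP, in electronic energy, lowers the barrier, counted from the reactant at its lowest located minimum, by 1.3 kcal/mol.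

Where does the step lead? The closure has a -3.5 kcal/mol reaction energy at ωB97M-V/def2-TZVP//B3LYP-D3(BJ)/def2-SVP in the gas phase, in electronic energy, between the minima at the two ends of the path. It also has a -3.5 kcal/mol reaction energy at ωB97M-V/def2-TZVP//B3LYP-D3(BJ)/def2-SVP in the gas phase, in electronic energy, between the reactant and the product, each at its lowest located minimum. The geometry's own method gives a 1.9 kcal/mol reaction energy at B3LYP-D3(BJ)/def2-SVP in the gas phase, in electronic energy, between the minima at the two ends of the path. The blind forecast of 1.0 kcal/mol for the reaction energy in electronic energy between the reactant and the product, each at its lowest located minimum at ωB97M-V/def2-TZVP//B3LYP-D3(BJ)/def2-SVP in the gas phase turned out 4.5 kcal/mol too high.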